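The lactone `COC(=O)O[C:3]1=[CH:6][C@H:8](c2ccccc2)[O:7][C:1](=O)[CH2:9]1` carries its substituents on or beside the atoms that will react. The ring of this lactone has six members. Going round it, the atoms are C1, O7, C8, C6, C3 and C9. C1 is the carbonyl carbon, bonded to the ring oxygen O7 on one side and to the methylene carbon C9 on the other. C8, the stereocentre, bears a hydrogen and a phenyl group and is bonded to O7. C6 bears one hydrogen and is double-bonded to C3. C3 bears the methyl carbonate group through its oxygen and is bonded to C9. The phenyl group therefore stands on the carbon that holds the ring oxygen, and the carbonate stands on the alkene carbon next to the methylene.

Both paths start from this one structure and change the same bonds. C9-C1 breaks and C8-O7 breaks, and C1 leaves with O7 and its carbonyl oxygen as carbon dioxide, `O=[C:1]=[O:7]`. In the same step C9-C3 rises to a double bond, C6-C8 rises to a double bond, O7-C1 rises to a double bond and C3-C6 drops to a single bond. What remains is a diene along C9, C3, C6 and C8, with the carbonate on C3 and the phenyl group on C8. The fork lies in the geometry of the new C6-C8 double bond. The Z-alkene path ends in `C=C(/C=C\c1ccccc1)OC(=O)OC`, and the E-alkene path ends in `C=C(/C=C/c1ccccc1)OC(=O)OC`.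

The forecaster reasoned that the turn of the phenyl group on C8 would tell the two paths apart. It thought that on the E-alkene path the phenyl group would swing outward and the hydrogen on C8 would turn inward. The forecaster argued that the developing styrene unit would then stay conjugated with the forming double bond. On the Z-alkene path the phenyl group was expected to turn inward, toward the hydrogen on C6 (a mistake, since an inward turn takes it away from that hydrogen) and toward the C3 side. The forecaster reasoned that this contact would force the phenyl group partly out of conjugation and would add energy at the transition state. The forecaster thought that the carbonate on C3 would act equally on both paths. The forecaster expected that the E-alkene path would have the lower barrier, and that the gap would be of the size an inward against an outward aryl group would give in a ring opening of this kind.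

Energies are given in electronic energy at ωB97M-V/def2-TZVP//B3LYP-D3(BJ)/def2-SVP in the gas phase, unless something else is named, and a barrier is counted from the reactant at its lowest located minimum. Concerning the direction, the blind forecast that the E-alkene path would have the lower barrier holds: the barrier in electronic energy above the reactant at its lowest located minimum at ωB97M-V/def2-TZVP//B3LYP-D3(BJ)/def2-SVP in the gas phase on the Z-alkene path, 43.9 kcal/mol, is higher than that on the E-alkene path, 37.0 kcal/mol. The blind forecast of 3.0 kcal/mol for the gap by which the E-alkene path would lie below the other, both barriers taken in electronic energy above the reactant at its lowest located minimum at ωB97M-V/def2-TZVP//B3LYP-D3(BJ)/def2-SVP in the gas phase, came out 3.9 kcal/mol too small.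

Each path has two breaking bonds, C9-C1 and C8-O7, and how far each has gone at the transition state is the next question. By bond order is meant the Wiberg bond order in the IAO basis, at B3LYP-D3(BJ)/def2-SVP. Following the Z-alkene path to its transition state, the optimised structure has C9-C1 at 1.75 Å and C8-O7 at 2.29 Å at the Z-alkene transition state. Of this pair, at the Z-alkene transition state, C8-O7 is further along than C9-C1. The E-alkene path comes to a transition state with C9-C1 at 1.70 Å and C8-O7 at 2.24 Å at the E-alkene transition state. On the same question, at the E-alkene transition state, C9-C1 is less advanced than C8-O7.

The two paths can now be set against each other. The E-alkene path is favoured over the Z-alkene path, of the paths computed, and the barrier in electronic energy above the reactant at its lowest located minimum at ωB97M-V/def2-TZVP//B3LYP-D3(BJ)/def2-SVP in the gas phase of the E-alkene path lies 6.9 kcal/mol below that of the Z-alkene path.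

What sets the two transition states apart? Their place along the path comes up here: the transition state is central in both paths. For the progress of the breaking bonds, the mean share of their change in bond order that the two breaking bonds have made at the Z-alkene transition state, 55%, and that at the E-alkene transition state, 51%, are about the same. Synchronicity is a separate question, and here the synchronicity at the E-alkene transition state, 0.54, is smaller than that at the Z-alkene transition state, 0.60. The two product sides can be compared as well: the reaction energy in electronic energy between the separate, relaxed molecules of the two sides at ωB97M-V/def2-TZVP//B3LYP-D3(BJ)/def2-SVP in the gas phase on the Z-alkene path, 3.6 kcal/mol, is higher than that on the E-alkene path, 0.9 kcal/mol. A second pair of barriers remains: the barrier in electronic energy above the reactant at its lowest located minimum at B3LYP-D3(BJ)/def2-SVP in the gas phase on the E-alkene path, 30.3 kcal/mol, is lower than that on the Z-alkene path, 36.5 kcal/mol.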